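`[H]/N=[C:2](/CC)[CH:1](C)[C-:5]=[NH2+:6]`

Of C2-C5 and C2-C1, which bond has to be made and which broken? Read it off the drawing: `[H]/N=[C:2](/CC)[CH:1](C)[C-:5]=[NH2+:6]>>[H]/N=[C:2](CC)\[C:5]([NH2:6])=[CH:1]/C`. In this step a carbon-carbon bond forms, a carbon-carbon bond breaks, a carbon-carbon single bond becomes a double bond and a carbon-nitrogen double bond becomes a single bond; the steps of its class, steps that start from one molecule, taken from a public data set and computed anew, all share this pattern of bonds between the same elements. Membership goes by the changing bonds and by which of them share an atom, not by what else the molecule bears; the largest member has 10 non-hydrogen atoms.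

What is the reactant, then? You have one open-chain molecule with two formal charges of opposite sign on neighbouring atoms: C5 carries the negative charge, and N6, with its two hydrogens, carries the positive one. A double bond joins these two atoms, and C5 has one other neighbour, C1. What sits on C1? It bears one hydrogen and a methyl group, and it is bonded to both C5 and C2. C2 is an imine carbon: it has a double bond to a nitrogen carrying one hydrogen, and it bears an ethyl group. Which unit changes its neighbour? C2, with its imine nitrogen and ethyl group, leaves C1 and ends on C5. At the saddle point C1, C2 and C5 form a three-membered ring, and N6 lies outside it. What is new in the product? C5-N6 drops to a single bond and C5-C1 rises to a double bond. C5 now bears C2 and the amino group of N6, C1 now bears its hydrogen and methyl group on a double-bonded carbon, and the product carries no formal charges.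

Geometries from B3LYP-D3(BJ)/def2-SVP; on them electronic energies in the gas phase, barriers from the minimum at the reactant end of the path. 28.1 kcal/mol at B3LYP-D3(BJ)/def2-SVP, 32.1 kcal/mol at ωB97M-V/def2-TZVP: this step's barrier moves by +4.0 kcal/mol between the two. Among the 137 steps of its class computed alike the median move is +3.5 kcal/mol; between +1.8 kcal/mol and +5.4 kcal/mol lie eight of ten: this step lies inside that span. For a next step computed alike expect the barrier at ωB97M-V/def2-TZVP within 1.9 kcal/mol of its barrier at B3LYP-D3(BJ)/def2-SVP plus the class's median: eight of ten or more of the counted steps lay inside. With nothing added this step's barrier at B3LYP-D3(BJ)/def2-SVP lies 4.0 kcal/mol from the one at ωB97M-V/def2-TZVP; the class's median brings it to 31.6 kcal/mol, which is 0.5 kcal/mol off: within the allowance. This step is one of the 137 steps counted.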